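Let us start with what we have on the board. The reactant `[CH2:2]=[CH:7][C:3](=[OH+])/[CH:6]=[CH:4]/[c:1]1ccccc1` carries a hydroxyl group on C3, with the positive charge drawn on that oxygen. On one side of C3 sits a vinyl group, C7 and then the unsubstituted methylene end C2. On the other side sits C6, double-bonded to C4, and C4 bears the phenyl ring at C1. The bond that forms is C2-C4. C2-C7 drops to a single bond, C6-C4 drops to a single bond, the bond from C3 to oxygen drops to a single bond, and C3-C6 rises to a double bond. The product `O[C:3]1=[CH:6][C@@H:4]([c:1]2ccccc2)[CH2:2][CH+:7]1` holds a five-membered ring. In that ring C4 is a tetrahedral stereocentre carrying the phenyl group.

From these structures the forecaster reasoned that the phenyl ring would spread the charge of the open cation and lower the reactant. The forecaster expected that conjugation to vanish at the tetrahedral carbon, and that loss would have to be paid on the way to the transition state and in the product. The forecaster assumed that the unsubstituted vinyl end offered nothing to compensate. Trading a pi bond for a sigma bond should push the other way, and the forecaster supposed that the hydroxyl group should help the allyl cation that results, which is probably mistaken, since the group sits on the middle carbon of the allyl unit, where the lowest empty orbital has a node. Twisting the extended reactant into a U shape would add a further cost to the barrier. The forecaster concluded that the barrier should lie above that of the unsubstituted parent and that the closure should run downhill.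

We fix the convention: unless something else is named, an energy here is an electronic energy at ωB97M-V/def2-TZVP on geometries from B3LYP-D3(BJ)/def2-SVP in the gas phase, and a barrier is counted from the reactant at its lowest located minimum. For the climb to the saddle point, the calculation gives a barrier of 22.9 kcal/mol in electronic energy above the reactant at its lowest located minimum at ωB97M-V/def2-TZVP//B3LYP-D3(BJ)/def2-SVP in the gas phase. On the height of that climb, the blind forecast of 19.0 kcal/mol for the barrier in electronic energy above the reactant at its lowest located minimum at ωB97M-V/def2-TZVP//B3LYP-D3(BJ)/def2-SVP in the gas phase lies 3.9 kcal/mol under the calculated value. The closure itself carries an 11.0 kcal/mol reaction energy in electronic energy between the separate, relaxed molecules of the two sides at ωB97M-V/def2-TZVP//B3LYP-D3(BJ)/def2-SVP in the gas phase. The blind forecast of -5.0 kcal/mol for the reaction energy in electronic energy between the separate, relaxed molecules of the two sides at ωB97M-V/def2-TZVP//B3LYP-D3(BJ)/def2-SVP in the gas phase lies 16.0 kcal/mol under the calculated value.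

Now we walk through the kinds of energy. With zero-point energy we write a barrier of 22.1 kcal/mol in electronic energy with zero-point energy above the reactant at its lowest located minimum at ωB97M-V/def2-TZVP//B3LYP-D3(BJ)/def2-SVP in the gas phase. Going from electronic energy to electronic energy with zero-point energy at B3LYP-D3(BJ)/def2-SVP in the gas phase moves the barrier, counted from the reactant at its lowest located minimum, by 0.8 kcal/mol, which counts as about the same. Next on the board comes a barrier of 21.3 kcal/mol in enthalpy above the reactant at its lowest located minimum at ωB97M-V/def2-TZVP//B3LYP-D3(BJ)/def2-SVP in the gas phase. Going from electronic energy to enthalpy at B3LYP-D3(BJ)/def2-SVP in the gas phase lowers the barrier, counted from the reactant at its lowest located minimum, by 1.6 kcal/mol.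

The free energy of activation is the free-energy difference between the transition state and the reactant, the quantity that enters the rate constant in transition-state theory. Here we have a barrier of 23.5 kcal/mol in free energy (harmonic, 1 atm) above the reactant at its lowest located minimum at ωB97M-V/def2-TZVP//B3LYP-D3(BJ)/def2-SVP in the gas phase. Going from electronic energy to free energy (harmonic, 1 atm) at B3LYP-D3(BJ)/def2-SVP in the gas phase moves the barrier, counted from the reactant at its lowest located minimum, by 0.7 kcal/mol, which counts as about the same. For the low modes we write a barrier of 23.0 kcal/mol in free energy (low modes after Grimme, 1 atm) above the reactant at its lowest located minimum at ωB97M-V/def2-TZVP//B3LYP-D3(BJ)/def2-SVP in the gas phase. Going from electronic energy to free energy (low modes after Grimme, 1 atm) at B3LYP-D3(BJ)/def2-SVP in the gas phase moves the barrier, counted from the reactant at its lowest located minimum, by 0.2 kcal/mol, which counts as about the same. For the standard state we put up a barrier of 23.5 kcal/mol in free energy (harmonic, 1 M) above the reactant at its lowest located minimum at ωB97M-V/def2-TZVP//B3LYP-D3(BJ)/def2-SVP in the gas phase, and then a barrier of 23.0 kcal/mol in free energy (low modes after Grimme, 1 M) above the reactant at its lowest located minimum at ωB97M-V/def2-TZVP//B3LYP-D3(BJ)/def2-SVP in the gas phase.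

Where does the count begin? Every barrier so far starts from the lowest minimum of the reactant. The minimum at the reactant end of the path is a starting point of its own, and from there we read a barrier of 21.4 kcal/mol in electronic energy above the minimum at the reactant end of the path at ωB97M-V/def2-TZVP//B3LYP-D3(BJ)/def2-SVP in the gas phase.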